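Take this step and start with the groups you can read off the drawing around its reacting atoms: `[H]/N=[CH:8]/[C:3](C)(C)/[N:1]=[CH:7]/C>>[H]/N=[CH:8]/[N+:1](=[CH:7]\C)[C-:3](C)C`. In this step a carbon-nitrogen bond forms and a carbon-carbon bond breaks; the steps of its class, steps that start from one molecule, taken from two public data sets and computed anew, all share this pattern of bonds between the same elements. Membership goes by the changing bonds and by which of them share an atom, not by what else the molecule bears; the largest member has 10 non-hydrogen atoms.

What sits on C3, then? Two methyl groups, along with C8 and N1, which makes four neighbours and no hydrogen. And C8? It is the carbon of an imine: it carries one hydrogen and a double bond to an unlabelled nitrogen, and that nitrogen carries a hydrogen of its own. N1 is the nitrogen of a second imine, with a single bond to C3 and a double bond to C7, and C7 carries one hydrogen and one methyl group. You are looking at one open-chain molecule with no formal charge on any atom. Which bonds change? C3-C8 breaks and C8-N1 is the new bond, so C8, with its imine unit, passes from C3 to N1. What is new in the product? N1 now has three neighbours, C3, C7 and C8, and bears a formal positive charge. C3 is left with its two methyl groups and N1, and bears a formal negative charge. You find the two charges on neighbouring atoms.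

Gas phase, electronic energies, barriers from the minimum at the reactant end of the path; the geometries come from B3LYP-D3(BJ)/def2-SVP. The barrier of this step: 55.8 kcal/mol at M06-2X/def2-TZVP; 59.2 kcal/mol at ωB97M-V/def2-TZVP; the move, +3.4 kcal/mol. That move has a median of -0.6 kcal/mol in its class (297 steps computed alike) and runs from -1.4 kcal/mol to +2.3 kcal/mol in eight of ten: this step lies over the upper end of that span. A median move of -0.6 kcal/mol against an allowance of 2.9 kcal/mol: on a next step of this class computed alike the median settles little; the barrier at M06-2X/def2-TZVP with the median added came within that allowance of the barrier at ωB97M-V/def2-TZVP in eight of ten or more of these steps. Left as it stands, this step's 55.8 kcal/mol at M06-2X/def2-TZVP lies 3.4 kcal/mol from its barrier at ωB97M-V/def2-TZVP; the sum with the median, 55.2 kcal/mol, is 4.0 kcal/mol off, outside the allowance; here the barrier at M06-2X/def2-TZVP taken as it is lies nearer than the sum. The 297 steps counted include this step.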